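`C[C:1]#[N+:3][O-:7].COC(=O)C1=CC(=O)[CH:2]=[CH:9]C1=O`

I start with the atoms. On one side, C1 carries a methyl group and is joined to N3, and N3 carries O7. N3 bears the positive formal charge, O7 the negative one. On the other side is a six-membered ring with two ketone carbonyl groups and an ester group. C2 and C9 are the two ring carbons of the double bond that reacts. Each has one hydrogen, and each is bonded to a ring carbonyl carbon. The ester group stands on the other ring double bond, on the carbon attached to the carbonyl next to C9.

I write the reaction down: `C[C:1]#[N+:3][O-:7].COC(=O)C1=CC(=O)[CH:2]=[CH:9]C1=O>>COC(=O)C1=CC(=O)[C@@H:2]2[C:1](C)=[N:3][O:7][C@@H:9]2C1=O`.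

As drawn, from left to right, this step is a 1,3-dipolar cycloaddition of a nitrile oxide to an alkene.

Two bonds form: C1-C2 and O7-C9. C2-C9 drops to a single bond. C1-N3 is drawn triple on the left and double on the right. At the saddle point the reacting atoms form a ring of five atoms.

I take the saddle point and the minima on both sides as optimised at B3LYP-D3(BJ)/def2-SVP in gas phase. Every other level here is a single point on those structures. Three questions are open. How high is the barrier at the geometry's own level? How large is the shift at each other level? What reaction energy does each level give?

I fix the convention now: energies are given in electronic energy at B3LYP-D3(BJ)/def2-SVP in the gas phase, unless something else is named, and a barrier is counted from the separated molecules. For the geometry's own level the calculation gives a 2.6 kcal/mol barrier at B3LYP-D3(BJ)/def2-SVP in the gas phase, in electronic energy, above the separated molecules. For the step as a whole I have a -35.5 kcal/mol reaction energy at B3LYP-D3(BJ)/def2-SVP in the gas phase, in electronic energy, between the separate, relaxed molecules of the two sides.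

On to the single points. I start with B3LYP/def2-SVP. This single point gives a 10.8 kcal/mol barrier at B3LYP/def2-SVP//B3LYP-D3(BJ)/def2-SVP in the gas phase, in electronic energy, above the separated molecules. Across the whole step I get a -28.4 kcal/mol reaction energy at B3LYP/def2-SVP//B3LYP-D3(BJ)/def2-SVP in the gas phase, in electronic energy, between the separate, relaxed molecules of the two sides. At B3LYP-D3(BJ)/def2-SVP, in electronic energy, the D3(BJ) dispersion term lowers the barrier, counted from the separated molecules, by 8.2 kcal/mol.

Next comes M06-2X/6-311+G(d,p), a different functional with a different basis set. Its single point carries an 8.2 kcal/mol barrier at M06-2X/6-311+G(d,p)//B3LYP-D3(BJ)/def2-SVP in the gas phase, in electronic energy, above the separated molecules. Across the whole step it has a -41.2 kcal/mol reaction energy at M06-2X/6-311+G(d,p)//B3LYP-D3(BJ)/def2-SVP in the gas phase, in electronic energy, between the separate, relaxed molecules of the two sides. Set against B3LYP-D3(BJ)/def2-SVP, M06-2X/6-311+G(d,p)//B3LYP-D3(BJ)/def2-SVP raises the barrier, counted from the separated molecules, by 5.6 kcal/mol, both in electronic energy in the gas phase.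

The final stop is ωB97X-D/def2-SVP, on the basis set of the geometry's own level. Here the saddle point carries a 6.4 kcal/mol barrier at ωB97X-D/def2-SVP//B3LYP-D3(BJ)/def2-SVP in the gas phase, in electronic energy, above the separated molecules. The step as a whole comes out with a -42.1 kcal/mol reaction energy at ωB97X-D/def2-SVP//B3LYP-D3(BJ)/def2-SVP in the gas phase, in electronic energy, between the separate, relaxed molecules of the two sides. Set against B3LYP-D3(BJ)/def2-SVP, ωB97X-D/def2-SVP//B3LYP-D3(BJ)/def2-SVP raises the barrier, counted from the separated molecules, by 3.8 kcal/mol, both in electronic energy in the gas phase.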